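How high is the barrier for this step, and how long are the two changing bonds at its transition state: `c1cc2[nH]c(c(c2cc1)[C@H]1NC(=O)c2c1cc(O)cc2)C[N:4](C)C.[Br:9][CH2:2]c1ccc(cc1)F>>c12c(cccc1)[nH]c(c2[C@H]1NC(=O)c2ccc(O)cc21)C[N+:4](C)([CH2:2]c1ccc(cc1)F)C.[Br-:9]`?

The forecaster reasoned that N4 would attack C2 from the back and drive out bromide. It reasoned that two neutral partners would have to pay for separating charge at the transition state. The forecaster argued that several features should reduce that cost. The aromatic ring at C2 should help carry the electron-poor carbon, and bromide should leave readily. The forecaster judged that the indole N-H could reach the departing bromide and offset part of the charge penalty. It reasoned that the gain would be only partial, since some of that contact would exist in the reactants too. The forecaster concluded that these gains would offset much of the penalty. The forecaster expected C2-Br9 to be stretched well past its normal length, under the pull on bromide. It expected N4-C2 to stay longer than a finished bond, with the indolylmethyl arm on N4 keeping the approach from getting tighter.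

Now look at the structures as drawn. N4 carries two methyl groups and a methylene group joined to the indole ring. C2 is the methylene carbon of the fluorobenzyl bromide, bonded to Br9. In the product N4 carries a positive formal charge and Br9 stands as bromide. N4-C2 forms and C2-Br9 breaks.

What happens here is an SN2 attack on an alkyl halide by a tertiary amine.

The coordinates and energies were computed with OrbMol v2, a neural network potential.

Numbers mean gas-phase electronic energy, counted from the partners' complex, where nothing else is named.

So, how high is it? The computation returns a barrier that comes to 26.0 kcal/mol. The blind guess of 17.0 kcal/mol for the barrier lies 9.0 kcal/mol under the calculated value. One initial conformer lies behind the barrier.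

Let us turn to the geometry of the saddle point. For the angle, the optimised geometry has N4-C2-Br9 at 153° at the saddle.

GFN2-xTB yielded both the charges and the Wiberg bond orders.

The bond to nitrogen comes next, with an N4-C2 bond order of 0.30 at the saddle. The optimised structures have N4-C2 of length 1.53 Å at the product end and an N4-C2 distance of 2.06 Å at the transition state. The forecast of 2.12 Å for N4-C2 is 0.06 Å longer than the calculated value.

Now for the bond to bromine, which shows a C2-Br9 bond order of 0.49. Its computed lengths are a C2-Br9 distance of 1.96 Å in the path's first minimum and a C2-Br9 distance of 2.54 Å at the saddle. The forecast of 2.52 Å for C2-Br9 is 0.02 Å shorter than the calculated value. The potential stands in for ωB97M-V with def2-TZVPD.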